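Let us put the drawing on the board and read it slowly: `C[CH:7]([NH:3][CH:2]=[C:5]=[O:9])[CH2:1]O>>C/[CH:7]=[NH+:3]/[CH:2]=[C:5](/[O-:9])[CH2:1]O`. On the left, C7 carries a methyl group, a hydrogen, the nitrogen N3 and the hydroxymethyl carbon C1. N3 carries one hydrogen and leads on to C2, a carbon with one hydrogen of its own. C2 is double-bonded to C5, and C5 is double-bonded to O9, so C5 has just these two neighbours. The hydroxyl group sits on C1. Along the chain, N3 and C2 are the two atoms that stand between C7 and C5.

On the right, the hydroxymethyl group sits on C5, which has three neighbours: C2, O9 and C1. C7 has three neighbours as well: the methyl carbon, its hydrogen and N3. N3 and C2 each keep their hydrogen. Formally, N3 bears a positive charge and O9 a negative one, and the molecule as a whole stays neutral. So two bonds to C1 are in play: C1-C5 forms and C7-C1 breaks. C7-N3 rises to a double bond and C5-O9 drops to a single bond. C2-C5 is drawn double on both sides.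

We want energies and bond orders along the path, so let us fix our terms. The level is B3LYP-D3(BJ)/def2-SVP in the gas phase and the energies are given in electronic energy, unless something else is named; a barrier is counted from the minimum at the reactant end of the path. The bond orders are of Wiberg's kind, in the IAO basis and the charges are IAO charges.

We start with C1 and its two carbon partners, C7 and C5. At 3% of the stretch of the path in which the bonds change the electronic energy at B3LYP-D3(BJ)/def2-SVP in the gas phase is 17.9 kcal/mol above the minimum at the reactant end of the path, with C1-C5 at 2.50 Å (bond order 0.03), C7-C1 at 1.74 Å (0.88).

How high is the barrier for carrying C1 from C7 to C5? The calculation gives a barrier in electronic energy above the minimum at the reactant end of the path at B3LYP-D3(BJ)/def2-SVP in the gas phase that comes to 45.7 kcal/mol. Right beside it stands a barrier in electronic energy above the minimum at the reactant end of the path at ωB97M-V/def2-TZVP//B3LYP-D3(BJ)/def2-SVP in the gas phase that comes to 51.3 kcal/mol.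

Where does the transition state lie? The transition state lies at 47% of the stretch of the path in which the bonds change. Judged by how far the bond changes have come, the transition state is central. As for the profile, the path runs in one stage.

Back to C1 and its bonds to C5 and C7. At 77% of the stretch of the path in which the bonds change the electronic energy at B3LYP-D3(BJ)/def2-SVP in the gas phase is 32.9 kcal/mol above the minimum at the reactant end of the path, with C1-C5 at 1.86 Å (bond order 0.73), C7-C1 at 2.44 Å (0.09). At 77% of that stretch the path is not yet at its end: the energy there lies 31.1 kcal/mol above the minimum at the product end of the path. The step as a whole carries a reaction energy in electronic energy between the minima at the two ends of the path at B3LYP-D3(BJ)/def2-SVP in the gas phase that comes to 1.8 kcal/mol. With the geometries unchanged, a better level, ωB97M-V/def2-TZVP, gives this step a reaction energy of +10.2 kcal/mol.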